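Take `Nc1oc(-c2c[n:5]c3n(cccc3)c2=O)nn1.C[CH2:9][Br:1]>>c1[n+:5](c2n(cccc2)c(c1-c1nnc(o1)N)=O)[CH2:9]C.[Br-:1]`. The forecaster thought first of the charges: two neutral partners would become a cation and a bromide anion. In kind, the step is an SN2 attack on an alkyl halide by a pyridine-type ring nitrogen. What can be read off the drawing? N5 is a ring nitrogen between two ring carbons, and C9 is the methylene carbon, bonded to a methyl group and to Br1. N5-C9 forms and C9-Br1 breaks.

How hard should that be? The forecaster reasoned that only the attraction inside the developing ion pair would offset the separation of charge. And how good a nucleophile is N5? The forecaster argued that the bridgehead nitrogen could push electron density toward N5. It expected the ring carbonyl and the oxadiazole ring to withdraw density. The forecaster judged N5 close to an ordinary pyridine in nucleophilicity, perhaps slightly lower. What of the carbon under attack? The forecaster expected the methyl group on C9 to cost some energy compared with a methyl halide. It expected the loss of soft intermolecular modes to add a free-energy penalty on top.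

And the geometry of the transition state? The forecaster reasoned that charge would have to separate before the ion-pair attraction paid back. It expected C9-Br1 to be greatly stretched there. N5-C9 should be fairly short there and clearly longer than in the product.

Each of these claims now needs a number behind it. The neural network potential OrbMol v2 gave both geometries and energies. Barriers count from the two partners' complex, as gas-phase free energy (low modes after Grimme, at 298 K and 1 atm), if nothing else is said.

How large is the barrier? The step has a barrier that comes to 37.4 kcal/mol. The blind guess of 29.0 kcal/mol for the barrier lies 8.4 kcal/mol under the calculated value. The barrier is that of a single starting conformer.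

How far have the two changing bonds come at the transition state? GFN2-xTB supplied charges and Wiberg bond orders. The saddle point carries an N5-C9 bond order of 0.43 in the transition structure and a C9-Br1 bond order of 0.43.

What remains to be asked concerns the lengths themselves. The bond to bromine shows C9-Br1 of length 1.95 Å at the reactant end, set against C9-Br1 measuring 2.58 Å in the transition structure. The forecast of 2.58 Å for C9-Br1 is exactly the calculated value. The bond to nitrogen shows an N5-C9 separation of 1.49 Å at the end of the path, set against N5-C9 measuring 1.90 Å at the saddle point. The forecast of 2.03 Å for N5-C9 is 0.13 Å longer than the calculated value. The potential imitates ωB97M-V with def2-TZVPD.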